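Two bonds matter in `n1c(-c2c(n3c(cccc3)[n:1]c2)=O)oc(n1)N.C[CH2:4][Br:8]>>c1ccc2[n+:1]([CH2:4]C)cc(-c3nnc(N)o3)c(=O)n2c1.[Br-:8]`: N1-C4 forms and C4-Br8 breaks. In kind, the step is a displacement of halide from an alkyl halide by a pyridine-type ring nitrogen. Look at what you can read off the drawing. In the reactants, N1 is a neutral ring atom with two ring neighbours, and C4 is the methylene carbon of the bromoethane, bonded to Br8. In the products, N1 carries a formal positive charge and bears an ethyl group, and Br8 stands alone as bromide. Between those two pictures lies one saddle point. What is its barrier? You will hear several answers, all correct, so ask two things of each one. Which kind of energy is quoted? And from which zero is it counted?

Let us fix a convention: gas-phase electronic energy is meant, counted from the isolated molecules, where nothing else is named. A neural network potential named OrbMol v2 produced structures and energies. What does the saddle point cost, then? The step has a barrier that comes to 32.6 kcal/mol in electronic energy above the separate molecules. Is that the only kind of energy you can quote? Take the next kind on offer, free energy, with its low modes treated after Grimme. That treatment counts each vibration as something between an oscillator and a free rotor, and the softer the vibration, the closer to the rotor. The same saddle point now has a barrier that comes to 45.7 kcal/mol in free energy (298 K, 1 atm, low modes treated after Grimme) above the isolated molecules. Put the two side by side: free energy in place of electronic energy raises the barrier counted from the isolated molecules by 13.1 kcal/mol. One starting conformer stands behind the barrier.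

Now the other question. Where else can you put the zero? Two partners can be counted apart, or as the pair that they form on the reactant side. Take the pair, and go back to electronic energy. Here the step has a barrier that comes to 35.3 kcal/mol in electronic energy above the complex of both partners. How far apart are the two zeros? The electronic barrier is 2.7 kcal/mol higher from the complex of the two partners than from the separate molecules. And in free energy, the same saddle point has a barrier that comes to 37.4 kcal/mol in free energy above the complex of the two partners. The potential stands in for ωB97M-V with def2-TZVPD.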